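`CC(C)O[C@@H:5]1[C:2](C)=[CH:4][S:6]1`

What happens to the barrier of this ring opening when I swap the one group on C5?

I start from the drawn reaction of the isopropoxy member: `CC(C)O[C@@H:5]1[C:2](C)=[CH:4][S:6]1>>CC(C)O/[CH:5]=[C:2](\C)[CH:4]=[S:6]`. The ring has four atoms, one sulfur and three carbons. C2 carries a methyl group. C5 carries a hydrogen and the isopropoxy group. I read the changes off the drawing. S6-C5 breaks. S6-C4 rises to a double bond. C2-C5 rises to a double bond. C4-C2 drops to a single bond. The ring is gone, and an open chain stands in its place.

Now the partner: `C[C:2]1=[CH:4][S:6][C@H:5]1c1c(F)c(F)c(F)c(F)c1F`. It has the same ring and the same methyl group on C2. The isopropoxy group on C5 has given way to a pentafluorophenyl group. In one member an oxygen is attached to C5. In the other a ring carbon is attached there. C5 loses a bond in this step, and the change sits directly on that atom.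

I set down my questions. How high is each barrier? How far has the breaking bond come at each transition state? Where does each step end?

I take the barrier to begin with, and I need energies for it. Unless something else is named, an energy here is an electronic energy at ωB97M-V/def2-TZVP on geometries from B3LYP-D3(BJ)/def2-SVP in the gas phase and a barrier is counted from the reactant at its lowest located minimum. In the calculation, from the isopropoxy member to the pentafluorophenyl member the barrier in electronic energy above the reactant at its lowest located minimum at ωB97M-V/def2-TZVP//B3LYP-D3(BJ)/def2-SVP in the gas phase goes up by 12.0 kcal/mol, from 14.4 kcal/mol to 26.4 kcal/mol.

Now the two transition states. The bond to ask about is S6-C5. It is the breaking bond, and it sits on the changed atom. Bond orders are Wiberg bond orders in the IAO basis, at B3LYP-D3(BJ)/def2-SVP. Setting the members side by side, the share of its change in bond order that S6-C5 has made at the transition state of the isopropoxy member, 52%, and that at the transition state of the pentafluorophenyl member, 51%, are about the same. I leave that finding as it stands.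

Next, the place of each saddle point on its path. Here the transition state is central in both members.

Where does each step end? The drawn product of each member is an open chain, with S6 doubly bonded to C4 and C2 doubly bonded to C5. For these two ends, the reaction energy in electronic energy between the reactant and the product, each at its lowest located minimum at ωB97M-V/def2-TZVP//B3LYP-D3(BJ)/def2-SVP in the gas phase for the pentafluorophenyl member, -3.7 kcal/mol, is higher than that for the isopropoxy member, -9.6 kcal/mol.

Last, I return to the barriers, at the level used for the geometries. The barrier in electronic energy above the reactant at its lowest located minimum at B3LYP-D3(BJ)/def2-SVP in the gas phase for the pentafluorophenyl member, 18.5 kcal/mol, is higher than that for the isopropoxy member, 8.8 kcal/mol.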